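How high is the barrier of this step, and what does its transition state look like? `COC(=O)[C:8](C(=O)OC)=[N+:2]=[N-:9].c1cc([C:4]#[CH:3])co1>>COC(=O)[C:8]1(C(=O)OC)[N:2]=[N:9][C:4](c2ccoc2)=[CH:3]1`

On seeing these structures the forecaster thought that the diazo carbon C8 and the terminal nitrogen N9 would be the two ends of a dipole. The forecaster expected the triple bond of the furyl alkyne to take up those two ends. The step drawn here, read from left to right, is a 1,3-dipolar cycloaddition of a diazo compound to an alkyne. Partner A is `COC(=O)[C:8](=[N+:2]=[N-:9])C(=O)OC`, which bears N2, C8 and N9, and partner B is `[CH:3]#[C:4]c1ccoc1`, which bears C3 and C4.

Let us read the drawing slowly before going on. C8 carries two ester groups and is joined to N2, and N2 is joined to N9. C3 is the terminal carbon of the triple bond and carries a hydrogen, while C4 carries the furan ring. Two bonds form in this step, C8-C3 and N9-C4. The product holds a five-membered ring made of C8, N2, N9, C4 and C3, and both ester groups stay on C8. C8-N2 drops to a single bond, and C3-C4 drops to a double bond.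

Now, what can be reasoned from this drawing alone? The forecaster reasoned that the two ester groups would pull electron density out of the dipole. The forecaster mistook C8 for the more electrophilic end, though in a diazo compound the carbon is the nucleophilic end, and expected N9 to keep some nucleophilic character. The furyl ring should stabilise positive charge on C4. That would make C3 the more nucleophilic end of the triple bond. On the forecaster's view of the dipole, C3 and C8 would then be the natural match, and that pairing should be the more advanced one. The forecaster expected C8-C3 at the transition state to be clearly shorter than N9-C4.

What about the height of the barrier? The forecaster reasoned that the second ester group would lower the frontier orbitals of the dipole. The forecaster reasoned that the furyl ring would raise the donor orbital of the alkyne, and the two effects should roughly balance. And the look of the transition state? The forecaster pictured both forming bonds still beyond their final lengths with charge transfer under way; it judged the transition state to be central.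

Now to the calculation, one question at a time. The path has a single stage. Start with the two forming bonds. The optimised transition state has C8-C3 at 2.17 Å at the transition state. The forecast of 2.22 Å for C8-C3 turned out 0.05 Å too long, which counts as a hit. The other forming bond has N9-C4 at 2.24 Å. The forecast of 2.55 Å for N9-C4 turned out 0.31 Å too long. For scale, the path ends with C8-C3 at 1.49 Å at the product end of the path and N9-C4 at 1.44 Å.

That settles the geometry, so we can turn to energies, and energies are given in electronic energy at ωB97M-V/def2-TZVP//B3LYP-D3(BJ)/def2-SVP in the gas phase and a barrier is counted from the separated molecules, unless something else is named. Look at the far end of the path to begin with: the calculation arrives at a reaction energy of -44.8 kcal/mol between the separate, relaxed molecules of the two sides, in electronic energy at ωB97M-V/def2-TZVP//B3LYP-D3(BJ)/def2-SVP in the gas phase. Then consider what the climb is made of. Reaching the transition state costs each partner some reshaping. The electronic distortion energy of partner B at B3LYP-D3(BJ)/def2-SVP in the gas phase, 11.2 kcal/mol, is smaller than that of partner A, 24.0 kcal/mol. Against that stands an electronic interaction energy of -18.5 kcal/mol between the two distorted partners at the transition state at B3LYP-D3(BJ)/def2-SVP in the gas phase. The climb itself comes out as a barrier that comes to 16.8 kcal/mol above the separated molecules, in electronic energy at B3LYP-D3(BJ)/def2-SVP in the gas phase. The figure this answer rests on is a barrier that comes to 20.4 kcal/mol above the separated molecules, in electronic energy at ωB97M-V/def2-TZVP//B3LYP-D3(BJ)/def2-SVP in the gas phase. The blind forecast of 19.0 kcal/mol for the barrier in electronic energy above the separated molecules at ωB97M-V/def2-TZVP//B3LYP-D3(BJ)/def2-SVP in the gas phase turned out 1.4 kcal/mol too low, which counts as a hit.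

Now, how far have the bonds come at the transition state? The bond orders are of Wiberg's kind, in the IAO basis and the charges are IAO charges, at B3LYP-D3(BJ)/def2-SVP. The bond order of C8-C3 at the transition state, 0.32, and that of N9-C4, 0.30, are about the same. The pair carries a synchronicity of 0.93 at the transition state. The bonds that the partners bring along show a C8-N2 bond order of 1.18 at the transition state, a C3-C4 bond order of 2.42 and an N2-N9 bond order of 2.33. Partner A has given up 0.03 e of charge at the transition state, and partner B has taken up 0.03 e of charge at the transition state. C8-C3 has made 32% of its change in bond order at the transition state, and N9-C4 has made 28% of its change in bond order. The two forming bonds have made 30% of their change in bond order on average. The blind forecast that the transition state would be central does not hold: this is an early transition state.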